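`COc1ccccc1[C:2]1([C:8](=[O:7])[N-:9][Br:5])CC1`

A: Start with the groups. The molecule holds a three-membered carbon ring. C2 belongs to that ring and also carries an aryl ring with a methoxy group on the neighbouring ring carbon. The third substituent on C2 is C8, a carbonyl carbon with O7 on it. N9 sits on C8, bears the formal negative charge and holds Br5.

B: And the change as drawn?

A: It runs `COc1ccccc1[C:2]1([C:8](=[O:7])[N-:9][Br:5])CC1>>COc1ccccc1[C:2]1([N:9]=[C:8]=[O:7])CC1.[Br-:5]`. C2-N9 forms, while C2-C8 and N9-Br5 break. C8-N9 rises to a double bond, and the bromine leaves as an anion.

B: So two bonds break and one new bond forms, and the three-membered ring stays as drawn. What do we call it?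

A: As drawn, from left to right, this step is a Hofmann rearrangement of an N-haloamide anion to an isocyanate and a halide ion.

B: How high is the climb to the saddle point? From which point on the path is it counted? And how far does the number move when the level changes on the same geometries?

A: Take the convention now: energies are given in electronic energy at ωB97M-V/def2-TZVP//B3LYP-D3(BJ)/ma-def2-SVP (with p functions on hydrogen) in a conductor-like polarizable continuum model of water and a barrier is counted from the reactant at its lowest located minimum, unless something else is named; the geometries were optimised in that medium too. The calculation gives the step a 21.3 kcal/mol barrier above the reactant at its lowest located minimum, in electronic energy at ωB97M-V/def2-TZVP//B3LYP-D3(BJ)/ma-def2-SVP (with p functions on hydrogen) in a conductor-like polarizable continuum model of water.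

B: Where else can the count begin?

A: At the minimum at the reactant end of the path, a starting point of its own. Counted from there, the same saddle point has a 17.9 kcal/mol barrier above the minimum at the reactant end of the path, in electronic energy at ωB97M-V/def2-TZVP//B3LYP-D3(BJ)/ma-def2-SVP (with p functions on hydrogen) in a conductor-like polarizable continuum model of water.

B: Now the levels, structures untouched.

A: One set of structures, the saddle point and the minima on both sides as optimised at B3LYP-D3(BJ)/ma-def2-SVP (with p functions on hydrogen), gives a barrier in electronic energy above the reactant at its lowest located minimum in a conductor-like polarizable continuum model of water of 16.5 kcal/mol at B3LYP-D3(BJ)/ma-def2-SVP (with p functions on hydrogen), 15.6 kcal/mol at B3LYP-D3(BJ)/def2-TZVP, 19.1 kcal/mol at PBE0-D3(BJ)/def2-TZVP, 20.4 kcal/mol at ωB97X-D/def2-TZVP and 21.3 kcal/mol at ωB97M-V/def2-TZVP.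

B: And where does the step lead?

A: The step has a reaction energy of -42.9 kcal/mol between the minima at the two ends of the path, in electronic energy at ωB97M-V/def2-TZVP//B3LYP-D3(BJ)/ma-def2-SVP (with p functions on hydrogen) in a conductor-like polarizable continuum model of water. The same path has a reaction energy of -45.3 kcal/mol between the minima at the two ends of the path, in electronic energy at B3LYP-D3(BJ)/ma-def2-SVP (with p functions on hydrogen) in a conductor-like polarizable continuum model of water.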